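Bonds to make and break in `CC(=O)[C:4]#[N+:9][O-:7].CO[C:6]#[C:3]C>>CO[c:6]1[o:7][n:9][c:4](C(C)=O)[c:3]1C`: C4-C3 and O7-C6 have to form, and no bond is drawn as breaking outright. The step drawn here, read from left to right, is a 1,3-dipolar cycloaddition of a nitrile oxide to an alkyne. The nitrile oxide `CC(=O)[C:4]#[N+:9][O-:7]` brings the chain C4, N9, O7: C4 is triple-bonded to N9, which carries the formal plus charge, and N9 is singly bonded to O7, which carries the formal minus charge. C4 also bears an acetyl group, attached through its carbonyl carbon. The alkyne `C[C:3]#[C:6]OC` has C3 triple-bonded to C6, with a methyl group on C3 and a methoxy group on C6, attached through its oxygen. As drawn, the methyl-bearing C3 joins C4 and the methoxy-bearing C6 joins O7. C3-C6 drops to a double bond, and C4-N9 drops to a double bond as well. New in the product `CO[c:6]1[o:7][n:9][c:4](C(C)=O)[c:3]1C` is a five-membered ring of O7, N9, C4, C3 and C6, with the acetyl group on C4, the methyl group on C3 and the methoxy group on C6; the formal charges on N9 and O7 are gone. Counted from the complex of the two partners: electronic energies, gas phase, geometries from B3LYP-D3(BJ)/def2-SVP throughout. This step's barrier is 13.8 kcal/mol at B3LYP-D3(BJ)/def2-SVP and 18.7 kcal/mol at ωB97M-V/def2-TZVP: it moves by +4.9 kcal/mol. The median move among 37 steps of its class computed alike is +2.8 kcal/mol; eight of ten are found in the span from +1.6 kcal/mol to +4.6 kcal/mol: this step lies over the upper end of that span. What carries over to a next step computed alike is the barrier at B3LYP-D3(BJ)/def2-SVP plus the class's median, with an allowance of 1.8 kcal/mol, as an estimate of the barrier at ωB97M-V/def2-TZVP: it held in eight of ten or more of these steps. This step's own barriers, 13.8 kcal/mol at B3LYP-D3(BJ)/def2-SVP and 18.7 kcal/mol at ωB97M-V/def2-TZVP, differ by 4.9 kcal/mol; after the median is added the sum, 16.6 kcal/mol, stands 2.1 kcal/mol away, outside the allowance. This step is one of the 37 steps counted.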